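`C[N+:7]([B-:6](F)(F)[CH2:2][C:1](c1ccccc1F)=[CH2:8])=[CH2:5]>>C[N:7]([B:6](F)F)[CH2:5][CH2:8][C:1](c1ccccc1F)=[CH2:2]`

`C[N+:7]([B-:6](F)(F)[CH2:2][C:1](c1cccc(C#N)c1)=[CH2:8])=[CH2:5]>>C[N:7]([B:6](F)F)[CH2:5][CH2:8][C:1](c1cccc(C#N)c1)=[CH2:2]`

As drawn, from left to right, either reaction is a transfer of the allyl group from boron to the imine carbon within the adduct of an allylborane with an imine, over a ring of six, giving an aminoborane.

The single change between the two structures lies in the phenyl ring on C1: the 2-fluorophenyl member bears a fluorine on the ring carbon adjacent to the carbon attached to C1, and the 3-cyanophenyl member bears a cyano group on a ring carbon separated from that attachment carbon by one ring carbon. Everything else is the same in both reactants. N7 carries a positive formal charge, a methyl group and a double bond to the methylene carbon C5. N7 is also bonded to B6, which carries a negative formal charge, two fluorines and the methylene carbon C2. C2 is bonded to C1, and C1 has a double bond to the terminal methylene carbon C8. In both reactions C8-C5 forms and C2-B6 breaks. C1-C2 rises to a double bond, while C8-C1 and N7-C5 each drop to a single bond. The substituted ring therefore stands on C1, an atom in neither C8-C5 nor C2-B6 but directly next to both C8 and C2. Each product is neutral: N7 carries the methyl group, C5 and B6 with its two fluorines, and a chain runs from C5 through C8 to C1, which bears the substituted ring and the terminal methylene carbon C2.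

Both members' barriers are counted from the reactant at its lowest located minimum; gaps of 1.0 kcal/mol or less are left uncalled; one set of geometries, from B3LYP-D3(BJ)/def2-SVP, serves both levels; every barrier below is an electronic energy in the gas phase. Each member's transition state is a boat; the chair paths are not compared here.

At B3LYP/def2-SVP the calculation gives 12.7 kcal/mol for the 2-fluorophenyl member and 14.0 kcal/mol for the 3-cyanophenyl member; the 2-fluorophenyl member's is the lower by 1.3 kcal/mol.

The barriers at B3LYP-D3(BJ)/def2-SVP are 12.4 kcal/mol for the 2-fluorophenyl member and 13.6 kcal/mol for the 3-cyanophenyl member; the gap is 1.2 kcal/mol, and the lower barrier is the 2-fluorophenyl member's.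

Going from B3LYP/def2-SVP to B3LYP-D3(BJ)/def2-SVP, the barrier of the 2-fluorophenyl member moves by -0.3 kcal/mol, that of the 3-cyanophenyl member by -0.4 kcal/mol; the 3-cyanophenyl member's barrier less the 2-fluorophenyl member's makes a gap of +1.3 kcal/mol before the change and of +1.2 kcal/mol after, a move of 0.1 kcal/mol.

Across 101 counted pairs of 97 reactions in this class, a gap moves by 0.3 kcal/mol in the median where a barrier moves by 1.5 kcal/mol (sizes alone), and by 1.1 kcal/mol or less in eight pairs of ten; 73 of the pairs have a gap that is called at B3LYP/def2-SVP: at B3LYP-D3(BJ)/def2-SVP the order is kept in 64 of these, turned round in none and too close to call in 9; this pair is among those counted.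

As for a further pair of this class, the gap at B3LYP/def2-SVP carries over to B3LYP-D3(BJ)/def2-SVP as it is, within 1.1 kcal/mol in eight cases of ten; the barriers themselves move at least twice as far: 1.5 kcal/mol in the median against 0.3 kcal/mol; these numbers leave aside how near either level comes to the truth.

Here the gap moves by 0.1 kcal/mol, which is within the allowance of 1.1 kcal/mol; and the order stands: the lower barrier is the 2-fluorophenyl member's at B3LYP/def2-SVP and at B3LYP-D3(BJ)/def2-SVP.

How often such an estimate holds was counted on some computed cases of the class; for further cases it may hold less often.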